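Which bonds change in `C[C:6](CC[CH:2]([NH2:1])[CH2:7]C)=[O:4]>>[H]/[N:1]=[CH:2]/CC[C:6](C)([OH:4])[CH2:7]C`, and how high is its barrier?

Two bonds have to be made, C6-C7 and O4-H1, and two have to be broken, C7-C2 and N1-H1. The class of this step gathers steps that start from one molecule, drawn from a public data set and recomputed alike, in each of which, as here, a carbon-carbon bond forms, a hydrogen-oxygen bond forms, a carbon-carbon bond breaks, a hydrogen-nitrogen bond breaks, a carbon-nitrogen single bond becomes a double bond and a carbon-oxygen double bond becomes a single bond. In the steps of one class the same bonds change and the same ones share an atom; the members have at most 10 non-hydrogen atoms.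

The reactant is an open-chain amino ketone, neutral as drawn. C6 is its carbonyl carbon: it is double-bonded to O4 and bears a methyl group and a chain of two methylene groups that leads to C2. C2 bears one hydrogen, the primary amino group through N1, and an ethyl group through its methylene end, C7. H1 is one of the two hydrogens on N1. At the saddle point the reacting atoms C6, C7, C2, N1, H1 and O4 form a ring of six atoms. The product is an open-chain isomer of the reactant with two new functions. C6-O4 drops to a single bond, and C6 is now the carbon of a tertiary alcohol, bearing the hydroxyl group of O4 and the former H1, the ethyl group, the methyl group and the chain. C2-N1 rises to a double bond, and this imine has one hydrogen on C2 and one on N1.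

Gas phase, electronic energies, barriers from the minimum at the reactant end of the path; the geometries come from B3LYP-D3(BJ)/def2-SVP. This step's barrier reads 74.7 kcal/mol at M06-2X/def2-TZVP and 75.0 kcal/mol at ωB97M-V/def2-TZVP, a move by +0.3 kcal/mol. Of its class 60 steps are computed alike: for them that move has a median of +0.2 kcal/mol, and eight of ten lie between -0.9 kcal/mol and +2.9 kcal/mol: this step lies inside that span. In the median the class hardly moves, by +0.2 kcal/mol: what matters is the allowance; for a next step of this class computed alike, add the class's median to its barrier at M06-2X/def2-TZVP and allow 2.7 kcal/mol either way for the barrier at ωB97M-V/def2-TZVP: the sum lay that near in eight of ten or more of the steps counted. With nothing added this step's barriers at M06-2X/def2-TZVP and at ωB97M-V/def2-TZVP lie 0.3 kcal/mol apart; the class's median added gives a sum of 74.9 kcal/mol, 0.1 kcal/mol away: within the allowance. The 60 steps counted include this step.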